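The step is drawn as `c1n[cH:7][n:5][n:9][cH:3]1.COC(C)(C)[C:6]#[CH:2]>>COC(C)(C)[c:6]1[cH:3]cn[cH:7][cH:2]1.[N:9]#[N:5]`. In `[CH:2]#[C:6]C(C)(C)OC` the triple bond joins C6 to C2. C2 carries a hydrogen atom and nothing else, whereas C6 carries a tertiary carbon, which in turn bears two methyl groups and a methoxy group. The other partner, `c1[cH:3][n:9][n:5][cH:7]n1`, is a six-membered ring with three nitrogen atoms. Its reacting carbons, C3 and C7, each carry a hydrogen atom; C3 is bonded to N9, C7 is bonded to N5, and N5 and N9 are bonded to each other. The ring's third nitrogen is bonded to C7, and the remaining ring carbon is bonded to C3. Comparing the two sides of the drawing, C3-C6 and C7-C2 form as new bonds, C3-N9 and N5-C7 break, and N9 and N5 leave as `N#N`. The ring that remains in `COC(C)(C)[c:6]1[cH:3]cn[cH:7][cH:2]1` bears the tertiary group on C6, with C3 and C2 as its neighbours.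

The step drawn here, read from left to right, is a Diels-Alder reaction of a triazine or pyridazine with an alkyne in which dinitrogen leaves in the same kinetic step. From the saddle point the path followed at this level leads down to the aromatic ring and dinitrogen; at the bicyclic adduct's geometry, far below the saddle point, it crosses a nearly flat shelf, falling only a little, without stopping at a minimum: on this path cycloaddition and loss of dinitrogen are one step.

How high is the climb to the saddle point of this step? From which point on the energy scale does that height run? And how far does the number move with the level of theory and the medium?

Unless something else is named, barriers are counted from the separated molecules and given in electronic energy, in the gas phase, at ωB97M-V/def2-TZVP//B3LYP-D3(BJ)/def2-SVP. The calculation gives the step a 20.5 kcal/mol barrier in electronic energy above the separated molecules at ωB97M-V/def2-TZVP//B3LYP-D3(BJ)/def2-SVP in the gas phase. A second possible start is the complex that the two partners form. From that start, the same saddle point has a 25.9 kcal/mol barrier in electronic energy above the complex of the two partners at ωB97M-V/def2-TZVP//B3LYP-D3(BJ)/def2-SVP in the gas phase. For the two zeros, counted from the complex of the two partners the barrier in electronic energy at B3LYP-D3(BJ)/def2-SVP in the gas phase is 7.7 kcal/mol higher than counted from the separated molecules. One caution: in a basis of this size each partner borrows the other's basis functions once the two are close, which lowers the complex and the transition state by a few kcal/mol against the separated molecules (basis-set superposition).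

What does the choice of level do to the climb, on unchanged geometries? On the geometries optimised at B3LYP-D3(BJ)/def2-SVP, the saddle point's and those of the minima on both sides, the barrier in electronic energy above the separated molecules in the gas phase comes to 16.2 kcal/mol at B3LYP-D3(BJ)/def2-SVP, 16.6 kcal/mol at M06-2X/6-31G(d), 16.5 kcal/mol at PBE0-D3(BJ)/def2-TZVP, 21.3 kcal/mol at ωB97X-D/6-311+G(d,p) and 20.5 kcal/mol at ωB97M-V/def2-TZVP. Taking the geometry's own level as the reference, from B3LYP-D3(BJ)/def2-SVP to M06-2X/6-31G(d)//B3LYP-D3(BJ)/def2-SVP the barrier, counted from the separated molecules, moves by 0.4 kcal/mol: the two values count as about the same; both barriers are in electronic energy in the gas phase. Next, from B3LYP-D3(BJ)/def2-SVP to PBE0-D3(BJ)/def2-TZVP//B3LYP-D3(BJ)/def2-SVP the barrier, counted from the separated molecules, moves by 0.3 kcal/mol: the two values count as about the same; both barriers are in electronic energy in the gas phase. The third comparison runs as follows: from B3LYP-D3(BJ)/def2-SVP to ωB97X-D/6-311+G(d,p)//B3LYP-D3(BJ)/def2-SVP the barrier, counted from the separated molecules, rises by 5.1 kcal/mol; both barriers are in electronic energy in the gas phase.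

The medium comes last. What does a continuum around the molecules do to the count from the separated molecules? Going from the gas phase to a conductor-like polarizable continuum model of acetonitrile at B3LYP-D3(BJ)/def2-SVP, in electronic energy, raises the barrier, counted from the separated molecules, by 1.4 kcal/mol. In the same solvent, going from the gas phase to the SMD (solvation model based on density) continuum model of acetonitrile at B3LYP-D3(BJ)/def2-SVP, in electronic energy, raises the barrier, counted from the separated molecules, by 2.4 kcal/mol. In the second solvent, going from the gas phase to a conductor-like polarizable continuum model of toluene at B3LYP-D3(BJ)/def2-SVP, in electronic energy, moves the barrier, counted from the separated molecules, by 0.8 kcal/mol: the two values count as about the same. With its other model, going from the gas phase to the SMD (solvation model based on density) continuum model of toluene at B3LYP-D3(BJ)/def2-SVP, in electronic energy, raises the barrier, counted from the separated molecules, by 2.4 kcal/mol.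

Where does the step lead? The path has a reaction energy of -96.4 kcal/mol in electronic energy between the minima at the two ends of the path at B3LYP-D3(BJ)/def2-SVP in the gas phase. It also has a reaction energy of -99.0 kcal/mol in electronic energy between the minima at the two ends of the path at ωB97M-V/def2-TZVP//B3LYP-D3(BJ)/def2-SVP in the gas phase.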